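`O=[c:9]1[o:6][c:5](-c2ccco2)[n:1][n:7]1C1CC1`

Notes to self, reading the drawing first. C5 carries the furan ring, N7 carries the cyclopropyl ring, and C9 carries the carbonyl oxygen. All three sit in one five-membered ring that runs C9, O6, C5, N1, N7 and back to C9. Keep the atoms straight: O6 sits between C9 and C5, and N1 sits between C5 and N7.

The step as drawn: `O=[c:9]1[o:6][c:5](-c2ccco2)[n:1][n:7]1C1CC1>>O=[C:9]=[O:6].c1coc([C:5]#[N+:1][N-:7]C2CC2)c1`.

As drawn, from left to right, this step is a loss of carbon dioxide from a 1,3,4-oxadiazol-2(3H)-one to a nitrile imine.

Two ring bonds break, C5-O6 and N7-C9. C9-O6 rises to a double bond, and C5-N1 rises to a triple bond.

From the structures alone, the furyl group should donate into C5 as C5-O6 lengthens. O6 should get support from the carbonyl oxygen on C9 as it departs. N7 would hold negative charge as N7-C9 breaks. The forecaster judged the bond from N7 to the carbonyl carbon to be the stronger and more reluctant of the two. C5-O6 should therefore lengthen first, and N7-C9 should follow on the same path. All of it should run through one transition state with no intermediate. The forecaster reasoned that the step would be uphill in electronic energy and that the ring's stabilisation would have to be largely lost first. That should place the transition state late, with both bonds stretched. The forecaster also guessed a height for the barrier, with the furyl group expected to ease it.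

Conventions before any numbers. Unless something else is named, an energy here is an electronic energy at B3LYP-D3(BJ)/def2-SVP in the gas phase and a barrier is counted from the minimum at the reactant end of the path. Also, by bond order is meant the Wiberg bond order in the IAO basis.

The two bonds to watch along the path are C5-O6 and N7-C9. 1% into the stretch of the path in which the bonds change, the electronic energy at B3LYP-D3(BJ)/def2-SVP in the gas phase stands at 14.9 kcal/mol above the minimum at the reactant end of the path; C5-O6 is 1.47 Å long (bond order 0.97), N7-C9 is 1.38 Å long (1.10).

Do these two bonds change together or one after the other? The blind forecast that C5-O6 would change before N7-C9 along the path holds: along the path N7-C9 lags behind C5-O6. In the calculation, C5-O6 is half changed at 26% of the stretch of the path in which the bonds change, and N7-C9 is half changed at 54% of that stretch.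

Where does the transition state lie? The blind forecast that the transition state would be late holds: early or late is judged here by the bond orders: on average the two breaking bonds have come 71% of their way at the transition state (early under 40%, late over 60%), which makes it late; the place on the way, in per cent of the stretch, is a second measure.

On the number of stages, the blind forecast that the path would run in one stage holds: the path has a single stage.

Now C5-O6 and N7-C9 once more. 55% into the stretch of the path in which the bonds change, the electronic energy at B3LYP-D3(BJ)/def2-SVP in the gas phase stands at 51.5 kcal/mol above the minimum at the reactant end of the path; C5-O6 is 2.46 Å long (bond order 0.11), N7-C9 is 1.71 Å long (0.56). At 55% of that stretch the path is not yet at its end: the energy there lies 13.9 kcal/mol above the minimum at the product end of the path. The calculation finds a reaction energy that comes to 37.6 kcal/mol between the minima at the two ends of the path, in electronic energy at B3LYP-D3(BJ)/def2-SVP in the gas phase.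

How high is the climb? It comes out as a barrier that comes to 58.5 kcal/mol above the minimum at the reactant end of the path, in electronic energy at ωB97M-V/def2-TZVP//B3LYP-D3(BJ)/def2-SVP in the gas phase. Beside it stands a barrier that comes to 51.5 kcal/mol above the minimum at the reactant end of the path, in electronic energy at B3LYP-D3(BJ)/def2-SVP in the gas phase. The blind forecast of 38.0 kcal/mol for the barrier in electronic energy above the minimum at the reactant end of the path at B3LYP-D3(BJ)/def2-SVP in the gas phase turned out 13.5 kcal/mol too low.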